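The reaction `COCc1ccc(/[C:7](=[N:3]\C)[N:6]=[N+:1]=[N-:4])cc1>>COCc1ccc(-[c:7]2[n:3](C)[n:4][n:1][n:6]2)cc1` asks for one new bond, N3-N4, and for none to be broken outright. Everything else that has to happen is a redistribution of order among bonds that stay in place. The reactant is an imidoyl azide: C7 carries the aryl ring, a double bond to N3 and a single bond to N6, and N6 opens the azide chain that runs on through N1 to N4. N3 bears the methyl group. As drawn, N1 carries the formal positive charge and N4 the formal negative one. The atoms N3, C7, N6, N1 and N4 form an open row with N3 and N4 as its two ends, so a bond between them closes a ring. The product is a tetrazole, a five-membered ring of one carbon and four nitrogens, and it is drawn with no formal charges. C7-N6, a single bond in the reactant, gains double-bond character. N3-C7, drawn double in the reactant, drops to a single bond in the ring written with localised bonds, and so does N6-N1. N1-N4, the outer link of the azide, stays in the ring beside the new bond, with its order down. The methyl group stays on N3 and the aryl ring stays on C7, and the two end up as substituents on neighbouring ring atoms. The aryl ring bears a methoxymethyl group para to C7, and that group has no bond among those that change. No atom leaves, so the product is an isomer of the reactant, and the event is a ring closure within one molecule. What the drawings leave open is the height of the barrier on the way from the open chain to the ring.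

Energies are electronic, at B3LYP-D3(BJ)/def2-SVP; the barrier is counted from the minimum at the reactant end of the path; each number in a solvent rests on single points at the gas-phase geometries and is set against the gas phase; 0.5 kcal/mol or less counts as about the same. For this ring closure the calculation finds a barrier of 13.0 kcal/mol in the gas phase. The structure at that saddle point lies between the open azide and the tetrazole, with N3 and N4 as the atoms of the forming bond. For acetonitrile, the conductor-like model lowers the barrier by 0.6 kcal/mol; SMD lowers it by 1.3 kcal/mol. For toluene, the conductor-like model lowers the barrier by 0.3 kcal/mol; SMD lowers it by 1.0 kcal/mol: the first counts as about the same as in the gas phase. In the conductor-like model the barrier comes out about the same in acetonitrile and in toluene: 0.3 kcal/mol apart. The charges are IAO charges. The labelled atoms are N3 and N4, the ends of the chain, with C7, N6 and N1 between them; at these atoms N3-N4 forms, C7-N6 gains double-bond character, and N3-C7, N6-N1 and N1-N4 drop in bond order. The labelled atoms bear 0.24 e less charge, whatever its sign, at the transition state than at the reactant end of the path. Of every 100 steps computed alike whose labelled atoms bear over 0.10 e less charge, signs aside, at the transition state, acetonitrile in the conductor-like model lowers the barrier in 31, leaves it about the same in 35 and raises it in 34: this step is one of the 31 with the lower barrier; in SMD acetonitrile lowers this step's barrier.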